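Two molecules are drawn side by side, an azide and a terminal alkyne. In `CC(C)[N:3]=[N+:1]=[N-:8]` the isopropyl group sits on N3. N1 stands in the middle of the nitrogen chain and carries the formal positive charge, while N8 at the far end carries the formal negative charge and bears no group. In `c1coc(C[C:7]#[CH:9])n1` the triple bond joins C7 and C9. C9 ends the chain and bears one hydrogen. C7 bears a methylene group, and that methylene links to the carbon between the oxygen and the nitrogen of an oxazole ring, a ring of five atoms. Each molecule therefore brings one reacting end with a group and one reacting end without.

Two bonds must form between the molecules, and a new ring of five atoms closes from N3, N1, N8, C7 and C9. Two pairings are possible. The first joins the two ends that bear groups: `CC(C)[N:3]=[N+:1]=[N-:8].c1coc(C[C:7]#[CH:9])n1>>CC(C)[n:3]1[n:1][n:8][cH:9][c:7]1Cc1ncco1`. Here N3-C7 forms and N8-C9 forms, which gives `CC(C)n1nncc1Cc1ncco1`, with the isopropyl group and the methylene on neighbouring ring atoms. This is the substituted carbon at substituted nitrogen path. The second pairing crosses the ends: `CC(C)[N:3]=[N+:1]=[N-:8].c1coc(C[C:7]#[CH:9])n1>>CC(C)[n:3]1[n:1][n:8][c:7](Cc2ncco2)[cH:9]1`. Here N3-C9 forms and N8-C7 forms, which gives `CC(C)[n:3]1[cH:9][c:7](Cc2ncco2)[n:8][n:1]1`, where C9 with its hydrogen stands between the two ring atoms that bear the groups. This is the substituted carbon at terminal nitrogen path.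

The forecaster reasoned that the methylene would keep the oxazole ring out of conjugation with the triple bond. The two alkyne carbons should then be nearly evenly matched in their frontier orbital coefficients, and the electronic bias should be weak. The forecaster argued that any difference should come mostly from the groups beside the forming bonds. The isopropyl group and the oxazole arm should press on each other where C7 meets N3. The rival pairing should place the two groups on opposite sides of the forming ring and relieve that contact. The forecaster expected that the substituted carbon at terminal nitrogen path would have the lower barrier, by a modest margin.

Unless something else is named, an energy here is an electronic energy at ωB97M-V/def2-TZVP on geometries from B3LYP-D3(BJ)/def2-SVP in the gas phase and a barrier is counted from the separated molecules. The blind forecast that the substituted carbon at terminal nitrogen path would have the lower barrier does not hold: the barrier in electronic energy above the separated molecules at ωB97M-V/def2-TZVP//B3LYP-D3(BJ)/def2-SVP in the gas phase on the substituted carbon at substituted nitrogen path, 17.1 kcal/mol, is lower than that on the substituted carbon at terminal nitrogen path, 19.1 kcal/mol. As for the size of the gap, the blind forecast of 1.2 kcal/mol for the gap by which the substituted carbon at terminal nitrogen path would lie below the other, both barriers taken in electronic energy above the separated molecules at ωB97M-V/def2-TZVP//B3LYP-D3(BJ)/def2-SVP in the gas phase, came out 3.2 kcal/mol too large. In the calculation, the barrier in electronic energy above the separated molecules at ωB97M-V/def2-TZVP//B3LYP-D3(BJ)/def2-SVP in the gas phase of the substituted carbon at substituted nitrogen path lies 2.0 kcal/mol below that of the substituted carbon at terminal nitrogen path. The substituted carbon at substituted nitrogen path is favoured over the substituted carbon at terminal nitrogen path, of the paths computed.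

At the transition state of each path the reacting atoms form a ring of five atoms, N3, N1, N8, C7 and C9. The next questions concern the two new contacts at each of these saddle points. Bond orders are Wiberg bond orders in the IAO basis, at B3LYP-D3(BJ)/def2-SVP. For the pairing of the two ends with groups, N3-C7 at the transition state of the substituted carbon at substituted nitrogen path, 2.22 Å, is longer than N8-C9, 2.12 Å. Turning to progress, at the transition state of the substituted carbon at substituted nitrogen path, N8-C9 and N3-C7 are about equally far along. The crossed pairing has its own two contacts, and N3-C9 at the transition state of the substituted carbon at terminal nitrogen path, 2.17 Å, is shorter than N8-C7, 2.21 Å. On progress again, N3-C9 and N8-C7 are about equally far along at the transition state of the substituted carbon at terminal nitrogen path. The two paths are about the same in the mean share of their change in bond order that the two forming bonds have made and the synchronicity, all at the transition state. Along the reaction coordinate, the transition state is early in both paths.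

The two products are isomers with the same ring and the same groups, and they differ in where the groups sit on that ring. The reaction energy in electronic energy between the separate, relaxed molecules of the two sides at ωB97M-V/def2-TZVP//B3LYP-D3(BJ)/def2-SVP in the gas phase on the substituted carbon at terminal nitrogen path, -77.4 kcal/mol, and that on the substituted carbon at substituted nitrogen path, -77.4 kcal/mol, are about the same. Set beside the barriers above, the barrier in electronic energy above the separated molecules at B3LYP-D3(BJ)/def2-SVP in the gas phase on the substituted carbon at terminal nitrogen path, 13.5 kcal/mol, is higher than that on the substituted carbon at substituted nitrogen path, 10.3 kcal/mol.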